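Let us start with what is drawn. The reactant is `C[C@@H](O)CC=O`, with labels `C[C@@H](O)[CH2:1][CH:3]=O`. C3 is the formyl carbon: it carries the carbonyl oxygen and the hydrogen H3. C1 is the methylene carbon next to it, and H1 is one of its hydrogens. On the other side of C1 sits the stereocentre, which bears a hydroxyl group and a methyl group. The products are the ketene `C[C@@H](O)C=C=O` and the hydrogen molecule `[H][H]`.

Now the bonds. C1-H1 breaks, C3-H3 breaks, and H1-H3 forms. C1-C3 rises to a double bond. The atoms C1, H1, H3 and C3 close a ring of four atoms at the transition state.

What would one expect from that alone? The forecaster reasoned that the two hydrogens would have to approach each other while both bonds to carbon stretch. It reasoned that the new bond between the hydrogens would gain strength only toward the end, so the barrier should be very high. The forecaster judged the hydroxyl group too remote from C1 and C3 to take part. It thought that the carbonyl oxygen could take up some negative character on C3, which should trim the barrier slightly. On the sequence, the forecaster argued that H1 is the more acidic and more loosely bound hydrogen (the latter probably a mistake, since the formyl C-H bond is usually the weaker one), so that C1-H1 should give way before H1-H3 changes. The forecaster pictured H3 going across as a hydride only once H1 had moved out. With the hydrogen molecule expected to be nearly made at the top, the transition state should be late. The forecaster concluded that hydrogens leaving in sequence would give a path in two stages through its single transition state.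

Now we walk the path, and we need two conventions on the board. For the energies: unless something else is named, an energy here is an electronic energy at B3LYP-D3(BJ)/def2-SVP in the gas phase, and a barrier is counted from the minimum at the reactant end of the path. For the bonds: bond orders are Wiberg bond orders in the IAO basis.

We look at the four-atom ring near the reactant end, asking where the two hydrogens stand relative to each other and to their carbons: 3% into the stretch of the path in which the bonds change, the electronic energy at B3LYP-D3(BJ)/def2-SVP in the gas phase stands at 30.7 kcal/mol above the minimum at the reactant end of the path; H1-H3 is 1.77 Å long (bond order 0.00), C1-H1 is 1.19 Å long (0.80), C3-H3 is 1.14 Å long (0.87).

Next we want the top of the path. How high is it? The calculation gives a barrier of 82.5 kcal/mol in electronic energy above the minimum at the reactant end of the path at B3LYP-D3(BJ)/def2-SVP in the gas phase. On the same geometry, the second level yields a barrier of 85.3 kcal/mol in electronic energy above the minimum at the reactant end of the path at ωB97M-V/def2-TZVP//B3LYP-D3(BJ)/def2-SVP in the gas phase. The blind forecast of 88.0 kcal/mol for the barrier in electronic energy above the minimum at the reactant end of the path at B3LYP-D3(BJ)/def2-SVP in the gas phase was 5.5 kcal/mol too high.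

Where on the path does that top lie? In the calculation, the transition state lies at 47% of the stretch of the path in which the bonds change. On the position of the saddle point, then: the blind forecast that the transition state would be late does not hold: judged by how far the bond changes have come, the transition state is central.

What about the sequence of the bonds? For the two bonds to H1 at the top, C1-H1 is further along than H1-H3 at the transition state. Along the path as a whole, the blind forecast that C1-H1 would change before H1-H3 along the path has the numbers leaning in its favour: they put C1-H1 ahead, though not by enough on every measure for a firm call.

Then we go past the top and look at the same three distances again, this time on the product side, where the hydrogen molecule is leaving the carbon skeleton: 76% into the stretch of the path in which the bonds change, the electronic energy at B3LYP-D3(BJ)/def2-SVP in the gas phase stands at 66.3 kcal/mol above the minimum at the reactant end of the path; H1-H3 is 0.79 Å long (bond order 0.76), C1-H1 is 1.99 Å long (0.04), C3-H3 is 1.70 Å long (0.13).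

That leaves the shape of the path. The blind forecast that the path would run in two stages does not hold: along the path the bonds change in one stage.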